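Student: How high is the barrier when `C=C(C#N)CC=O` falls apart into `C=C=C` and `N#CC=O`, and what does the transition state look like?

Let us begin with what a forecaster could see and what was hidden. On view were the drawn structures, the bonds that change, and the level and medium of the calculation. Hidden was every computed number. The labelled reaction is `C=[C:3]([C:8]#N)[CH2:2][CH:6]=O>>C=[C:3]=[CH2:2].N#[C:8][CH:6]=O`. Read it slowly. In the reactant, C3 carries the cyano group through C8, and it is joined to the methylene carbon C2. That carbon in turn carries the formyl carbon C6. In the products, the cyano carbon sits on the formyl carbon, and what remains is a chain of three carbons with two double bonds. So C6-C8 forms. C2-C6 breaks, and C3-C8 breaks. C2-C3 rises to a double bond. The four atoms C2, C3, C8 and C6 close a ring of four atoms at the transition state.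

Now the reasoning from the structures alone. The forecaster pictured the cyano group passing from one carbon to the other while the chain is cut in the same step. It reasoned that such a shift of an ordinary carbon group would be forbidden by symmetry and costly. The forecaster argued that the second pi system of the cyano group should soften this, since the moving carbon could bind its new partner through other orbitals than those it leaves. The barrier was expected to come out tall, yet under the cost of a purely forbidden shift. The forecaster also reasoned that two sigma bonds are given up for one, and that the step should therefore cost energy overall. From this it concluded that the transition state should be late. The breaking bond to the formyl carbon should then be much stretched, and the forming bond to the cyano carbon should still be long.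

We can now go through the computed structure item by item, starting with the geometry. The new bond opens our walk. The optimised saddle point has C6-C8 measuring 1.71 Å at the transition state, and the same bond ends as C6-C8 measuring 1.48 Å at the product end of the path. On this distance, the blind forecast of 2.02 Å for C6-C8 at the transition state is 0.31 Å longer than the calculated value.

Next comes the bond between the methylene carbon and the formyl carbon. It starts as C2-C6 measuring 1.53 Å at the reactant end of the path, and the saddle point shows C2-C6 measuring 1.74 Å at the transition state. The forecast of 2.12 Å for C2-C6 is 0.38 Å longer than the calculated value.

The third bond holds the cyano group to C3. The calculation finds C3-C8 measuring 1.44 Å at the reactant end of the path and C3-C8 measuring 2.10 Å at the transition state.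

Lengths tell only part of how far a bond has come, and bond orders say the rest. A word on terms: by bond order is meant the Wiberg bond order in the IAO basis, by charge the IAO charge. At the saddle point, C6-C8 stands at 66% of its change in bond order at the transition state. For the two bonds that are given up, C2-C6 stands at 32% of its change in bond order, and C3-C8 stands at 75% of its change in bond order. As for the sequence, along the path C2-C6 lags behind C3-C8, and along the path C6-C8 changes before C2-C6. The bond that becomes part of the allene shows a bond order of 1.25 for C2-C3 at the transition state. Over all of them, the three forming and breaking bonds have made 58% of their change in bond order on average. That brings us to where the saddle point lies on the path: the blind forecast that the transition state would be late does not hold: the transition state is central.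

Only the energies remain. Their convention needs saying once: energies are given in electronic energy at B3LYP-D3(BJ)/def2-SVP in the gas phase, unless something else is named, and a barrier is counted from the minimum at the reactant end of the path. For the step as a whole, the computed path has a reaction energy in electronic energy between the minima at the two ends of the path at B3LYP-D3(BJ)/def2-SVP in the gas phase that comes to 40.9 kcal/mol. Two other functionals were applied to the same geometries. One of them yields a barrier in electronic energy above the minimum at the reactant end of the path at M06-2X/def2-TZVP//B3LYP-D3(BJ)/def2-SVP in the gas phase that comes to 95.9 kcal/mol. The other yields a barrier in electronic energy above the minimum at the reactant end of the path at ωB97M-V/def2-TZVP//B3LYP-D3(BJ)/def2-SVP in the gas phase that comes to 96.2 kcal/mol. The climb that answers your question is a barrier in electronic energy above the minimum at the reactant end of the path at B3LYP-D3(BJ)/def2-SVP in the gas phase that comes to 93.0 kcal/mol. For this height, the blind forecast of 57.0 kcal/mol for the barrier in electronic energy above the minimum at the reactant end of the path at B3LYP-D3(BJ)/def2-SVP in the gas phase lies 36.0 kcal/mol under the calculated value.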